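`C[Si](C)(C)CCC[S@H+:6][SiH2-:9]`

If I swap the group at the end of the chain, what happens to the hydrogen shift from sulfur to silicon?

Start with what stays the same in both reactions. Each molecule holds S6, which carries H6 and a positive formal charge. S6 is bonded to Si9, which carries a negative formal charge and two other hydrogens. A two-carbon link joins S6 to the rest of the molecule. Here is the (trimethylsilyl)methyl member as drawn, `C[Si](C)(C)CCC[S@H+:6][SiH2-:9]>>C[Si](C)(C)CCC[S:6][SiH3:9]`, and here is the 3-methoxyphenyl member, `COc1cccc(CC[S@@H+:6][SiH2-:9])c1>>COc1cccc(CC[S:6][SiH3:9])c1`. Read either one from left to right: H6 moves across, Si9-H6 forms and S6-H6 breaks, and the product is neutral, with S6 still bonded to Si9.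

Now for what changes. One group differs: the 3-methoxyphenyl ring in one member, the (trimethylsilyl)methyl group in the other. It stands at the end of the two-carbon link away from S6. It sits on no atom that gains or loses a bond, and on no neighbour of such an atom.

That leaves two questions to keep in view. Does the barrier respond to a group at that distance? And does anything differ at the reacting atoms at the transition state?

Take the barrier. What follows is electronic energy at ωB97M-V/def2-TZVP on geometries from B3LYP-D3(BJ)/def2-SVP in the gas phase, with each barrier counted from the reactant at its lowest located minimum, wherever nothing else is named. Going from the 3-methoxyphenyl member to the (trimethylsilyl)methyl member lowers the barrier in electronic energy above the reactant at its lowest located minimum at ωB97M-V/def2-TZVP//B3LYP-D3(BJ)/def2-SVP in the gas phase by 1.1 kcal/mol, from 20.7 kcal/mol to 19.6 kcal/mol.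

Now look at each member's transition state, one bond at a time. By bond order is meant the Wiberg bond order in the IAO basis, at B3LYP-D3(BJ)/def2-SVP. The chain that carries the group ends at S6. How long is S6-H6 at the saddle point? S6-H6 at the transition state of the 3-methoxyphenyl member, 1.66 Å, is longer than that bond at the transition state of the (trimethylsilyl)methyl member, 1.62 Å.

Turn to the other side of the moving hydrogen. How does Si9-H6 compare, and how evenly do the two bonds change? The two members are about the same in the Si9-H6 distance, the mean share of their change in bond order that the two forming and breaking bonds have made and the synchronicity, all at the transition state.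

Within each member, which bond has come further? At the transition state of the 3-methoxyphenyl member, S6-H6 and Si9-H6 are about equally far along. At the transition state of the (trimethylsilyl)methyl member, Si9-H6 and S6-H6 are about equally far along.

And where does the step end? The reaction energy in electronic energy between the reactant and the product, each at its lowest located minimum at ωB97M-V/def2-TZVP//B3LYP-D3(BJ)/def2-SVP in the gas phase for the 3-methoxyphenyl member, -44.8 kcal/mol, and that for the (trimethylsilyl)methyl member, -44.3 kcal/mol, are about the same.

Now hold those two barriers in mind and judge for yourself what the next comparison adds. The barrier in electronic energy above the reactant at its lowest located minimum at B3LYP-D3(BJ)/def2-SVP in the gas phase for the 3-methoxyphenyl member, 16.1 kcal/mol, and that for the (trimethylsilyl)methyl member, 16.2 kcal/mol, are about the same.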